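Question: for the addition of `CC1(O)CC1O` to `C=CC` that gives `CC(C)CC(C)(O)C=O`, what would somebody foresee from the structures alone, and what does the calculation give?

The forecaster could see the drawn structures, the bonds that change, the level and the medium; it saw no number of the calculation. In labelled form the step is `CC1(O)[CH2:2][CH:1]1[OH:5].C[CH:8]=[CH2:6]>>CC(O)([CH2:2][CH:8](C)[CH3:6])[CH:1]=[O:5]`. The reactant `CC1(O)[CH2:2][CH:1]1[OH:5]` holds a three-membered carbon ring with a hydroxyl group on C1, and C2 is the ring methylene carbon. In propene, C6 is the terminal alkene carbon and C8 bears the methyl group. Four bonds are made or lost between the two sides. C6-H5 forms and C8-C2 forms. O5-H5 breaks and C2-C1 breaks. In the product C1 and O5 make up an aldehyde group, and the bond between C8 and C6 is drawn single. The reacting atoms H5, O5, C1, C2, C8 and C6 form a ring of six atoms at the transition state.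

The forecaster pictured a neutral cyclic transfer that should need no separation of charge. It reasoned that opening the small ring and building the carbonyl group would push the product below the reactants. It argued that propene carries nothing that would help the barrier down, and it thought the bond from oxygen to hydrogen would be costly to break. From these opposing points the forecaster expected a barrier somewhat under that of a plain ene reaction between two alkenes. The forecaster judged that release of energy and strong breaking bonds should balance, so it expected a central transition state. It expected the hydrogen to sit roughly between O5 and C6, and it guessed that it would be a little closer to oxygen than to carbon.

Now the calculation, geometry before energy. The saddle point shows C6-H5 at 1.24 Å and C8-C2 at 2.50 Å and O5-H5 at 1.38 Å and C2-C1 at 1.85 Å at the transition state. The hydrogen sits closer to carbon, so the guess that it would be a little closer to oxygen does not hold. A word on definitions is needed for what comes next: by bond order is meant the Wiberg bond order in the IAO basis, by charge the IAO charge, at B3LYP-D3(BJ)/def2-SVP on the data set's geometries. For the hydrogen transfer the calculation gives a C6-H5 bond order of 0.58 at the transition state and an O5-H5 bond order of 0.30. For the carbon skeleton it gives a C8-C2 bond order of 0.31 and a C2-C1 bond order of 0.55. On the shares of change for the bonds to hydrogen: C6-H5 has made 60% of its change in bond order, and O5-H5 has made 66% of its change in bond order. On the two carbon-carbon bonds: C8-C2 has made 31% of its change in bond order, and C2-C1 has made 43% of its change in bond order. Between the two forming bonds, at the transition state, C8-C2 is less advanced than C6-H5. Between the two breaking bonds, at the transition state, O5-H5 is further along than C2-C1. Over all four, the four forming and breaking bonds have made 50% of their change in bond order on average at the transition state.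

The energies need a convention: unless something else is named, an energy here is an electronic energy at B3LYP-D3/TZVP in the gas phase, and a barrier is counted from the separate reactants, each as the data set optimised it on its own. The energies are the RGD1 data set's own, at B3LYP-D3/TZVP; the set assigned the saddle point to this reaction with a trained classifier and reports no path followed from it at a DFT level; bond orders and charges are ours, at B3LYP-D3(BJ)/def2-SVP on the data set's geometries. For the forward direction the calculation gives a 37.6 kcal/mol barrier in electronic energy at B3LYP-D3/TZVP in the gas phase (above the separate reactants, each as the data set optimised it on its own). Between the two sides it gives a reaction energy of -44.9 kcal/mol in electronic energy at B3LYP-D3/TZVP in the gas phase (between the molecules of the two sides, each as the data set optimised it on its own). For the way back it gives a reverse barrier in electronic energy at B3LYP-D3/TZVP in the gas phase (above the product as the data set optimised it on its own) that comes to 82.5 kcal/mol.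

The verdicts come item by item. On the barrier: the blind forecast of 36.0 kcal/mol for the barrier in electronic energy at B3LYP-D3/TZVP in the gas phase (above the separate reactants, each as the data set optimised it on its own) came out 1.6 kcal/mol too low, which counts as a hit. On the forming bond to hydrogen: the blind forecast of 1.35 Å for C6-H5 at the transition state came out 0.11 Å too long, which counts as a hit. On the breaking bond to hydrogen: the forecast of 1.25 Å for O5-H5 came out 0.13 Å too short, which counts as a hit. On the look of the saddle point: the blind forecast that the transition state would be central holds: the saddle point is central.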